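A: Start from `N[C@H:2]([C:9]#[N:3])[CH2:8][CH2:1]O`. C2 carries an amino group and the cyano group made of C9 and N3. C8 is a methylene that links C2 to C1, and C1 bears a hydroxyl group and the hydrogen H1.

B: And the products?

A: `[CH2:8]=[CH:1]O` and `[NH:3]=[C:9]=[CH:2]N`. The chain is split into two pieces. C2-C8 breaks. C1-H1 breaks. N3-H1 forms, which puts the hydrogen on the nitrogen of the cyano group.

B: What happens to the bonds in between?

A: C8-C1 rises to a double bond. C2-C9 rises to a double bond. C9-N3 drops to a double bond from the triple bond as drawn.

B: Count the atoms involved for me: H1, C1, C8, C2, C9, N3.

A: Yes, at the saddle point the reacting atoms form a ring of six atoms.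

B: Where were the geometries found?

A: The saddle point and the minima on both sides were optimised at B3LYP-D3(BJ)/def2-SVP, in the gas phase. Every other level is a single point on those geometries.

B: Then the open questions are plain. How high is the barrier, and by how much does the number differ from level to level? State the convention before any energy.

A: Here it is: unless something else is named, an energy here is an electronic energy at B3LYP-D3(BJ)/def2-SVP in the gas phase, and a barrier is counted from the minimum at the reactant end of the path.

B: Begin with the dispersion term.

A: For this step, at B3LYP-D3(BJ)/def2-SVP, in electronic energy, the D3(BJ) dispersion term moves the barrier, counted from the minimum at the reactant end of the path, by 0.7 kcal/mol, which counts as about the same.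

B: Next, the two levels with the other basis set. What does the first of them do?

A: In electronic energy in the gas phase, the change from B3LYP-D3(BJ)/def2-SVP to M06-2X/def2-TZVP//B3LYP-D3(BJ)/def2-SVP raises the barrier, counted from the minimum at the reactant end of the path, by 7.6 kcal/mol.

B: And the second?

A: In electronic energy in the gas phase, the change from B3LYP-D3(BJ)/def2-SVP to ωB97M-V/def2-TZVP//B3LYP-D3(BJ)/def2-SVP raises the barrier, counted from the minimum at the reactant end of the path, by 8.7 kcal/mol.

B: Now the barriers themselves.

A: As computed, on the geometries optimised at B3LYP-D3(BJ)/def2-SVP, the saddle point's and those of the minima on both sides, the barrier in electronic energy above the minimum at the reactant end of the path in the gas phase comes to 65.5 kcal/mol at B3LYP-D3(BJ)/def2-SVP, 66.3 kcal/mol at B3LYP/def2-SVP, 73.1 kcal/mol at M06-2X/def2-TZVP and 74.3 kcal/mol at ωB97M-V/def2-TZVP.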